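Right, everyone, look at the drawing and ask what sits on the reacting atoms: `Fc1ccc([C:7]#[N+:3][CH2-:8])cc1.CC(=O)[C:4]#[CH:5]>>CC(=O)[C:4]1=[CH:5][C:7](c2ccc(F)cc2)=[N:3][CH2:8]1`. As drawn, from left to right, this step is a 1,3-dipolar cycloaddition of a nitrile ylide to an alkyne.

On the left you have two molecules. What sits on C7 of the nitrile ylide `[CH2-:8][N+:3]#[C:7]c1ccc(F)cc1`? A para-fluorophenyl group, and C7 carries a triple bond to N3, which has a formal positive charge. Next to N3 you find C8, a methylene carbon with a formal negative charge. The other molecule is the alkyne `[CH:5]#[C:4]C(C)=O`: C4 bears an acetyl group, C5 bears one hydrogen, and a triple bond joins the two. And on the right? You have one molecule, `CC(=O)[C:4]1=[CH:5][C:7](c2ccc(F)cc2)=[N:3][CH2:8]1`, with a five-membered ring of one nitrogen and four carbons, and it has no formal charges. Which bonds are new? Two bonds form: C8-C4 joins the methylene carbon to the acetyl-bearing carbon, and C7-C5 joins the aryl-bearing carbon to the carbon with the hydrogen. Which are gone? As drawn, no pair of atoms loses its bond. C5-C4 is a triple bond on the left and a double bond on the right, and the carbon-nitrogen triple bond of the ylide is a double bond in the product.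

The level is B3LYP-D3(BJ)/def2-SVP in the gas phase, for geometries and harmonic frequencies too; both reaction energies are taken between the separate, relaxed molecules of the two sides, the reactant side's energy being taken off the product side's; throughout this class two molecules become one; 298.15 K, every species an ideal gas at 1 atm. The electronic reaction energy of this step, -98.6 kcal/mol, becomes -79.0 kcal/mol in free energy: the correction amounts to +19.6 kcal/mol. By itself the entropy term is +15.3 kcal/mol: of two molecules' translation and rotation only one molecule's is left in the product; beside the entropy term stands +4.3 kcal/mol of zero-point energy and thermal enthalpy. Class aside, over 22,021 computed steps in which two molecules become one, none larger than 28 non-hydrogen atoms, around a median of +18.1 kcal/mol, four in five of the corrections lie from +16.1 kcal/mol to +19.7 kcal/mol; a step of an unknown class can go by this: add 18.1 kcal/mol to its electronic reaction energy, give or take 2.0 kcal/mol. That count is mostly of cycloadditions, though, and a whole class of any kind can lie outside its margin, often at about 15 kcal/mol. Within the class, over 296 counted steps, the correction has its median at +19.5 kcal/mol; +18.7 kcal/mol to +20.5 kcal/mol holds four of five; this step lies inside that range. For a further step of the class: add 19.5 kcal/mol to its electronic reaction energy to obtain the one in free energy; margin 1.0 kcal/mol, as far as that range reaches from the median; it is the correction's spread that the margin measures: how accurate the reaction energy is at this level is another matter. On this step, by the count of molecules alone, -98.6 kcal/mol plus 18.1 kcal/mol gives -80.5 kcal/mol, 1.5 kcal/mol from the computed -79.0 kcal/mol: inside the count's margin of 2.0 kcal/mol. By the class's median, -98.6 kcal/mol plus 19.5 kcal/mol, the estimate for this step is -79.1 kcal/mol: a gap of 0.1 kcal/mol to the computed -79.0 kcal/mol, inside the class's margin of 1.0 kcal/mol; of the two the class's rule lands nearer.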